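Student: How close can somebody come to this acyl shift, barrier and bond lengths alike, from the drawn structures alone?

Let us begin with what the forecaster could see, and what not. It had the two drawn structures, the list of bonds that change, the level and the medium. It had no number from any calculation. The reactant is `C[C:6](=O)[CH2:9][C@:3]1(C)C[C@H:4]1C`, a cyclopropane whose ring carbon C3 carries a methyl group and the methylene carbon C9, and C9 is bonded to the acetyl carbon C6. The product is `C[C:6](=O)[C@H:4](C)C[C:3](C)=[CH2:9]`, an open chain. Setting the two side by side, the ring bond C4-C3 breaks, C6-C9 breaks, C4-C6 forms, and C3-C9 rises to a double bond. The reacting atoms C3, C4, C6 and C9 make a ring of four atoms at the saddle point.

Now the reasoning. The forecaster pictured the acetyl carbon bridging the carbon it leaves and the carbon it joins, weakly bound to both at once. It mistook the acetyl, which migrates through its unsaturated carbonyl carbon, for a saturated carbon group, and reasoned that nothing strong would grip such a group, so the shift should be costly. The forecaster thought that opening the small ring and the methyl groups on the two ring carbons would take something off that cost. It expected both partial bonds at the acetyl carbon to be long and alike in length, with the breaking one somewhat the shorter of the two. The forecaster judged the product the more stable side, so the transition state should not lie late, and its guess was a central one.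

What does the calculation give? Geometry comes before energy. The saddle point shows lengths of 2.12 Å for C4-C3 and 1.65 Å for C6-C9 and 2.00 Å for C4-C6 at the transition state. For anything beyond lengths a convention is needed: by bond order is meant the Wiberg bond order in the IAO basis, by charge the IAO charge, at B3LYP-D3(BJ)/def2-SVP on the data set's geometries. At the acetyl carbon the calculation gives C6-C9 with a bond order of 0.76 at the transition state and C4-C6 with a bond order of 0.53. The ring bond appears as C4-C3 with a bond order of 0.23, and the bond that becomes the alkene as C3-C9 with a bond order of 1.12. On how far each bond at the acetyl carbon has changed: C6-C9 stands at 22% of its change in bond order, and C4-C6 stands at 55% of its change in bond order. For the ring bond, C4-C3 stands at 76% of its change in bond order. As an average, the three forming and breaking bonds have made 51% of their change in bond order on average. The charges on the four reacting atoms come out as -0.18 e on C4, 0.31 e on C6 and -0.31 e on C9, with 0.21 e on C3.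

Now the energies, and a word on how they are given: the level is B3LYP-D3/TZVP in the gas phase and the energies are given in electronic energy, unless something else is named; a barrier is counted from the reactant as the data set optimised it on its own. The saddle point and the energies, at B3LYP-D3/TZVP, come from the RGD1 data set, which assigned the saddle point to this reaction with a trained classifier and reports no path followed from it at a DFT level; ours, on the data set's geometries, are the bond orders and charges, at B3LYP-D3(BJ)/def2-SVP. The data set lists this step in the opposite direction: the side told here as the reactant is the one that it lists as the product, and the barrier told here is counted from the data set's own energies of the saddle point and of that side. For the climb the calculation gives a barrier in electronic energy at B3LYP-D3/TZVP in the gas phase (above the reactant as the data set optimised it on its own) that comes to 60.1 kcal/mol. Between the two sides it gives a reaction energy in electronic energy at B3LYP-D3/TZVP in the gas phase (between the molecules of the two sides, each as the data set optimised it on its own) that comes to -8.9 kcal/mol. For the way back it gives a reverse barrier in electronic energy at B3LYP-D3/TZVP in the gas phase (above the product as the data set optimised it on its own) that comes to 69.0 kcal/mol.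

That leaves your question, item by item. On the barrier: the blind forecast of 50.0 kcal/mol for the barrier in electronic energy at B3LYP-D3/TZVP in the gas phase (above the reactant as the data set optimised it on its own) was 10.1 kcal/mol too low. On the breaking bond at the acetyl carbon: the blind forecast of 2.20 Å for C6-C9 at the transition state was 0.55 Å too long. On the forming bond there: the forecast of 2.35 Å for C4-C6 was 0.35 Å too long. On the position of the saddle point: the blind forecast that the transition state would be central holds: the transition state is central.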